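`C[C:8](C(F)(F)F)=[CH2:5].Fc1c(F)c(F)c([C:7](=[O:6])[O:3][OH:9])c(F)c1F>>C[C@@:8]1(C(F)(F)F)[CH2:5][O:9]1.Fc1c(F)c(F)c([C:7]([OH:6])=[O:3])c(F)c1F`

`C[C:8](Br)=[CH2:5].Fc1c(F)c(F)c([C:7](=[O:6])[O:3][OH:9])c(F)c1F>>C[C@@:8]1(Br)[CH2:5][O:9]1.Fc1c(F)c(F)c([C:7]([OH:6])=[O:3])c(F)c1F`

The two reactions drawn here belong to one class: read from left to right, each is an epoxidation of an alkene by a peracid (the Prilezhaev reaction).

In the trifluoromethyl member and the bromo member alike, the oxidant is pentafluoroperoxybenzoic acid. Its C7 carries a pentafluorophenyl ring, the carbonyl oxygen O6 and the peroxy oxygen O3, and O3 is bonded to O9, the oxygen that bears H9. Each alkene has a methylene end, C5, double-bonded to C8, and C8 carries a methyl group. The bond changes are the same in both reactions. O9 passes from the peracid to the alkene: C5-O9 and C8-O9 form, while O9-O3 and O9-H9 break. H9 moves to the carbonyl oxygen, where H9-O6 forms. C5-C8 drops to a single bond, O3-C7 rises to a double bond, and C7-O6 drops to a single bond.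

The two members differ in one group, the remaining substituent on C8. In the trifluoromethyl member it is a trifluoromethyl group, attached through its carbon; in the bromo member it is a bromine atom. This group sits directly on C8, an atom that gains a bond to O9, and none of its own bonds is among those that form or break. Each alkene gives an epoxide, a three-membered ring of two carbons and one oxygen. One ring carbon is a methylene, and the other holds the methyl group and the varied group. The second product of both reactions is pentafluorobenzoic acid, with the former H9 on O6 and O3 as its carbonyl oxygen.

The energies at both levels rest on the geometries optimised at B3LYP-D3(BJ)/def2-SVP; the zero of both barriers is the separated molecules; all barriers here are electronic energies in the gas phase; two barriers that lie 1.0 kcal/mol or less apart count as too close to call.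

At B3LYP-D3(BJ)/def2-SVP the calculation gives 12.8 kcal/mol for the trifluoromethyl member and 11.9 kcal/mol for the bromo member; with 0.9 kcal/mol between the two, the barriers are too close to call.

The trifluoromethyl member's barrier stands at 14.7 kcal/mol and the bromo member's at 12.4 kcal/mol at B3LYP-D3(BJ)/def2-TZVP, a gap of 2.3 kcal/mol with the bromo member as the lower.

The change from B3LYP-D3(BJ)/def2-SVP to B3LYP-D3(BJ)/def2-TZVP moves the trifluoromethyl member's barrier by +1.9 kcal/mol and the bromo member's by +0.5 kcal/mol; with its sign, as the bromo member's barrier less the trifluoromethyl member's, the gap reads -0.9 kcal/mol and then -2.3 kcal/mol: a move of 1.4 kcal/mol.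

For the 551 pairs counted in this class, which 404 reactions make up, barriers move by 1.8 kcal/mol in the median, gaps by 0.5 kcal/mol, each taken without its sign; in eight of ten pairs the gap moves by 1.0 kcal/mol at most; where the gap is called at B3LYP-D3(BJ)/def2-SVP, in 390 pairs, the order holds at B3LYP-D3(BJ)/def2-TZVP in 355, turns in none and is too close to call in 35; this pair is one of those counted.

As for a further pair of this class, the gap at B3LYP-D3(BJ)/def2-TZVP is usually found within 1.0 kcal/mol of the gap at B3LYP-D3(BJ)/def2-SVP; the barriers themselves move at least twice as far: 1.8 kcal/mol in the median against 0.5 kcal/mol; the 1.0 kcal/mol comes from the spread of the gaps' moves and holds nothing of the error of either level.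

Worked on this pair: a move of 1.4 kcal/mol, beyond the 1.0 kcal/mol that eight of ten keep; the order of the two is too close to call at B3LYP-D3(BJ)/def2-SVP and called at B3LYP-D3(BJ)/def2-TZVP, with the bromo member the lower.

How often such an estimate holds was counted on some computed cases of the class; for further cases it may hold less often.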